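How high is the barrier for swinging the aryl ring past the pyrrole in this molecule? Let us begin at the drawing, then set a blind forecast beside the calculation.

`O(C(=O)C1=C(C)N/C(=C/c2[c:9]([CH2:5]C)[n:11]([c:13]([cH:1]2)[CH2:7][CH3:2])-[c:12]2[cH:10]ccc[c:3]2C([F:4])(F)F)C1=O)CC`

The moving part is the N11-C12 bond, which joins the nitrogen of the five-membered pyrrole ring to carbon C12 of the six-membered aryl ring. No bond forms or breaks: this is a turn around the bond that joins two aromatic rings, through the flat form. Next to the axis, C13 bears a methylene carbon, C9 bears a methylene carbon, C3 bears a trifluoromethyl group and C10 bears a hydrogen. A neural network potential named OrbMol v2 supplied coordinates and energies.

The forecaster, seeing only the drawing and the motion, treated this as a biaryl-like axis crowded on every flank but C10, with a single very large group at C3. It placed the rings at the start close to a right angle, tipped a little away by the uneven aryl ring and the ethyl conformations, since no gain from overlap between the rings could pay for those contacts. It judged the requested passage the harder way through the flat form: the trifluoromethyl group on C3 had to slide past the ethyl on C9, and that ethyl, buttressed by the neighbouring ring substituent carrying the vinylic link, could not splay away freely. H10 on C10 passing the ethyl on C13 seemed a milder contact, though still a real one. The wide exterior angles of the five-membered ring looked helpful, opening the gap around N11. At the transition state the forecaster pictured the terminal methyl groups of the ethyls turning to opposite faces, N11-C12 stretching, the exocyclic angles bending, both rings bowing and the trifluoromethyl group rotating to offer a gap between fluorines. These reliefs, it reasoned, limited the cost, yet a high barrier remained.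

The zero is the starting form, with gas-phase electronic energy. The calculation locates a saddle point 40.8 kcal/mol above the start. The path began from a single initial conformer. On the barrier the forecaster named 33.0 kcal/mol, which is 7.8 kcal/mol too low. The step ends 1.6 kcal/mol above its start, leaving a return barrier of 39.2 kcal/mol. The potential stands in for ωB97M-V with def2-TZVPD.

Now follow the geometry through the turn. At the transition state C13 faces C10 and C9 faces C3. At the saddle point the torsion C13-N11-C12-C3 comes to 176°. The twist about N11-C12 is about 85° in the first minimum, 19° at the saddle and about 80° in the second minimum. The guess of 84° for the twist at the start was about 1° too narrow.

Next, read the contacts at the edges of the rings. On the edge where C13 faces C10, the closest contact at the saddle point is H7···H10 at 1.96 Å, and where C9 passes C3, the nearest approach is H5···F4 at 2.01 Å. Then look at the axis and its surroundings. In the first minimum N11-C12 is 1.42 Å, at the transition state 1.44 Å, in the second minimum 1.42 Å. The angle N11-C12-C10 is 119° in the first minimum, 115° in the transition state and 118° in the second minimum. A turn about C13-C7 comes with the motion: the torsion C1-C13-C7-C2 measures 37° at the saddle point. The passage with C13 facing C3 was not computed.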